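`O=[C:5]=[CH:4]F.Fc1cc(F)cc([CH:9]=[O:6])c1>>O=[C:5]1[C@@H:4](F)[C@H:9](c2cc(F)cc(F)c2)[O:6]1`

`C[CH:4]=[C:5]=O.Fc1cc(F)cc([CH:9]=[O:6])c1>>C[C@H:4]1[C:5](=O)[O:6][C@@H:9]1c1cc(F)cc(F)c1`

Read from left to right, both reactions drawn here are of one class: each is a [2+2] cycloaddition of a ketene with a carbonyl compound to a beta-lactone.

What stays the same in both reactions is the aldehyde partner: a benzene ring with a formyl carbon C9, double-bonded to O6, and two ring fluorines meta to it. The other partner is a ketene in each case, with a central carbon C5 that carries a carbonyl oxygen and is double-bonded to C4. The reacting atoms are the same four in the fluoro member and in the methyl member. C4-C9 forms and C5-O6 forms, and these are the two new bonds. No bond is drawn as breaking outright: C4-C5 drops to a single bond and C9-O6 drops to a single bond. The one change sits on the ketene. In the fluoro member C4 carries a fluorine atom, and in the methyl member C4 carries a methyl group; C4 also carries one hydrogen in each. The changed group stands directly on an atom that takes a new bond, and it is next to C5. Each product is a beta-lactone, a four-membered ring with one oxygen and three carbons. Its ring runs C4, C5, O6, C9; C5 keeps its carbonyl oxygen, C4 keeps the varied group, and C9 holds the difluorophenyl ring.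

No lower barrier is named where the two lie within 1.0 kcal/mol; either member's barrier starts from the separated molecules; both media use one set of geometries, optimised in the gas phase; the kind of energy and the level stay the same throughout: electronic energy, at B3LYP-D3(BJ)/def2-SVP.

For the fluoro member the barrier in the gas phase is 5.9 kcal/mol, for the methyl member it is 16.1 kcal/mol: the fluoro member has the lower barrier, by 10.2 kcal/mol.

In a conductor-like polarizable continuum model of acetonitrile one finds a barrier of 5.0 kcal/mol for the fluoro member and of 15.1 kcal/mol for the methyl member; the gap is 10.1 kcal/mol, and the lower barrier is the fluoro member's.

Going from the gas phase to the conductor-like model of acetonitrile, the barrier of the fluoro member moves by -0.9 kcal/mol, that of the methyl member by -1.0 kcal/mol; the methyl member's barrier less the fluoro member's makes a gap of +10.2 kcal/mol before the change and of +10.1 kcal/mol after, a move of 0.1 kcal/mol.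

Over 455 counted pairs, made of 355 reactions of this class, 0.9 kcal/mol is the median size of a barrier's move and 0.7 kcal/mol that of a gap's; eight of ten gaps move by 1.5 kcal/mol or less; of the 332 pairs whose gap is called in the gas phase, the order in the conductor-like model of acetonitrile is the same in 306, the reverse in 5 and too close to call in 21; this pair is among those counted.

For a further pair of this class, the gap in the gas phase stands for the gap in the conductor-like model of acetonitrile, give or take 1.5 kcal/mol in eight cases of ten; against a gap's 0.7 kcal/mol, a barrier's own median move is 0.9 kcal/mol: more, but not twice as much; how true the continuum model is lies outside these numbers.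

The gap of this pair moves by 0.1 kcal/mol, which lies within the 1.5 kcal/mol that covers eight cases of ten; and the order stands: the lower barrier is the fluoro member's in the gas phase and in the conductor-like model of acetonitrile.

How often such an estimate holds was counted on some computed cases of the class; for further cases it may hold less often.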